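One molecule, `FC(F)(F)[C:5]#[N+:9][O-:3]`, carries a trifluoromethyl group on C5. C5 is triply bonded to N9, and N9 carries O3, so C5 and O3 stand at the two ends of a three-atom chain. The other molecule, `CC/[CH:2]=[CH:6]/[N+](=O)[O-]`, is an alkene: a double bond joins C2 and C6, C2 carries an ethyl group and C6 carries a nitro group.

How can these two molecules join? C5 and O3 must each bond to one alkene carbon, and there are two ways to pair them. On the nitro-bearing carbon at carbon path, C5-C6 forms and O3-C2 forms: `FC(F)(F)[C:5]#[N+:9][O-:3].CC/[CH:2]=[CH:6]/[N+](=O)[O-]>>CC[C@H:2]1[O:3][N:9]=[C:5](C(F)(F)F)[C@@H:6]1[N+](=O)[O-]`. The nitro group then stands on the ring carbon bonded to C5, and the ethyl group on the ring carbon bonded to O3. On the nitro-bearing carbon at oxygen path, C5-C2 forms and O3-C6 forms: `FC(F)(F)[C:5]#[N+:9][O-:3].CC/[CH:2]=[CH:6]/[N+](=O)[O-]>>CC[C@H:2]1[C:5](C(F)(F)F)=[N:9][O:3][C@@H:6]1[N+](=O)[O-]`. There the nitro group stands on the ring carbon bonded to O3. Each product has a ring of five atoms, and C2-C6 drops to a single bond and C5-N9 to a double bond on both paths.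

Which pairing should come with the lower barrier? The forecaster reasoned that the nitro group would make C2 positive and give C6 negative character. The forecaster reasoned that O3 would carry the most negative charge and that C5 would act as the electrophilic end. The forecaster argued that O3 should seek C2 and that C5 should seek C6. The forecaster expected that the nitro-bearing carbon at carbon path would have the lower barrier.

What follows is electronic energy at ωB97M-V/def2-TZVP on geometries from B3LYP-D3(BJ)/def2-SVP in the gas phase wherever nothing else is named, with each barrier counted from the separated molecules. The blind forecast that the nitro-bearing carbon at carbon path would have the lower barrier does not hold: the barrier in electronic energy above the separated molecules at ωB97M-V/def2-TZVP//B3LYP-D3(BJ)/def2-SVP in the gas phase on the nitro-bearing carbon at oxygen path, 12.3 kcal/mol, and that on the nitro-bearing carbon at carbon path, 12.3 kcal/mol, are about the same.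

How far apart do the two paths stand? In the calculation, the barrier in electronic energy above the separated molecules at ωB97M-V/def2-TZVP//B3LYP-D3(BJ)/def2-SVP in the gas phase of the nitro-bearing carbon at carbon path and that of the nitro-bearing carbon at oxygen path lie 0.0 kcal/mol apart, which counts as about the same. The nitro-bearing carbon at oxygen path and the nitro-bearing carbon at carbon path lie too close to name a winner.

What do the two transition states look like? In each, the reacting atoms form a ring of five atoms. Bond orders are Wiberg bond orders in the IAO basis and charges are IAO charges, at B3LYP-D3(BJ)/def2-SVP. Take the two new bonds of one path: C5-C6 has made 28% of its change in bond order at the transition state of the nitro-bearing carbon at carbon path, and O3-C2 has made 24% of its change in bond order. The rival pairing comes next: C5-C2 has made 33% of its change in bond order at the transition state of the nitro-bearing carbon at oxygen path, and O3-C6 has made 19% of its change in bond order. The transition state is early in both paths.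

Where does the charge sit? The two ends of the chain can be set side by side. At the carbon end, the charge on C5 at the transition state of the nitro-bearing carbon at oxygen path, -0.04 e, and that at the transition state of the nitro-bearing carbon at carbon path, -0.04 e, are about the same. At the oxygen end, the charge on O3 at the transition state of the nitro-bearing carbon at oxygen path, -0.25 e, is more positive than that at the transition state of the nitro-bearing carbon at carbon path, -0.28 e. Then come the alkene carbons. The optimised structure on one path has a charge of -0.13 e on C6 at the transition state of the nitro-bearing carbon at carbon path and a charge of -0.06 e on C2. The other path has a charge of -0.09 e on C6 at the transition state of the nitro-bearing carbon at oxygen path and a charge of -0.11 e on C2.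

What lies at the end of each path? The two ring products carry the same groups in different places, and the reaction energy in electronic energy between the separate, relaxed molecules of the two sides at ωB97M-V/def2-TZVP//B3LYP-D3(BJ)/def2-SVP in the gas phase on the nitro-bearing carbon at oxygen path, -54.3 kcal/mol, is lower than that on the nitro-bearing carbon at carbon path, -52.7 kcal/mol.

One more pair of barrier values remains. The barrier in electronic energy above the separated molecules at B3LYP-D3(BJ)/def2-SVP in the gas phase on the nitro-bearing carbon at oxygen path, 7.3 kcal/mol, and that on the nitro-bearing carbon at carbon path, 7.4 kcal/mol, are about the same.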